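`Cl/[CH:1]=[CH:6]\[CH:5]=[CH2:4].O=C/[CH:9]=[CH:2]/Cl`

Two new bonds have to form between these molecules, and no bond breaks outright: C6-C1 drops to a single bond, C4-C5 drops to a single bond, C2-C9 drops to a single bond, and C5-C6 rises to a double bond. The diene `Cl/[CH:1]=[CH:6]\[CH:5]=[CH2:4]` carries chlorine on C1 and ends in a methylene at C4. The other molecule, `O=C/[CH:9]=[CH:2]/Cl`, carries the aldehyde group on C9 and chlorine on C2.

The fork lies in which ends meet. In one pairing C4-C2 forms and C1-C9 forms; C1, with its chlorine, ends up bonded to C9, with its aldehyde group, and we call this the ortho pairing. In the other, C4-C9 forms and C1-C2 forms; C2 then stands between C1 and C9 in the new ring of six atoms, and this is the meta pairing. Each pairing goes by two names, exo and endo, with an unchanged list of bonds. The drawn products differ at C1: `O=C[C@H]1[C@@H](Cl)C=CC[C@@H]1Cl` for exo ortho against `O=C[C@H]1[C@H](Cl)C=CC[C@@H]1Cl` for endo ortho, `O=C[C@H]1CC=C[C@H](Cl)[C@@H]1Cl` for endo meta against `O=C[C@H]1CC=C[C@@H](Cl)[C@@H]1Cl` for exo meta.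

Three things are open for us. Which of the four saddle points stands at the least height above the separated molecules? How far has each new bond come when the system gets there? And do the ortho and meta pairings share out that progress in one way or in two?

Every path runs through a ring of six reacting atoms with the diene s-cis. To talk about progress we need a yardstick: bond orders are Wiberg bond orders in the IAO basis, at B3LYP-D3(BJ)/def2-SVP. Heights matter at each stop too, and the level is ωB97M-V/def2-TZVP//B3LYP-D3(BJ)/def2-SVP in the gas phase and the energies are given in electronic energy, unless something else is named; a barrier is counted from the separated molecules.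

We walk the paths one at a time, beginning with the exo name in the ortho pairing. C4-C2 has made 49% of its change in bond order at the transition state of the exo ortho path, and C1-C9 has made 24% of its change in bond order. This path has a 27.3 kcal/mol barrier in electronic energy above the separated molecules at ωB97M-V/def2-TZVP//B3LYP-D3(BJ)/def2-SVP in the gas phase on the exo ortho path.

Now the endo name, with the bond list untouched. C4-C2 has made 49% of its change in bond order at the transition state of the endo ortho path, and C1-C9 has made 26% of its change in bond order. Here we meet a 24.2 kcal/mol barrier in electronic energy above the separated molecules at ωB97M-V/def2-TZVP//B3LYP-D3(BJ)/def2-SVP in the gas phase on the endo ortho path.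

Over to the meta pairing, where C4-C9 and C1-C2 are the new bonds, endo name to begin with. C4-C9 has made 29% of its change in bond order at the transition state of the endo meta path, and C1-C2 has made 42% of its change in bond order. It shows a 25.9 kcal/mol barrier in electronic energy above the separated molecules at ωB97M-V/def2-TZVP//B3LYP-D3(BJ)/def2-SVP in the gas phase on the endo meta path.

Then comes the exo name of this pairing. C4-C9 has made 29% of its change in bond order at the transition state of the exo meta path, and C1-C2 has made 40% of its change in bond order. It comes to a 26.5 kcal/mol barrier in electronic energy above the separated molecules at ωB97M-V/def2-TZVP//B3LYP-D3(BJ)/def2-SVP in the gas phase on the exo meta path.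

Now all four heights stand on the board. The four paths span a range of 3.1 kcal/mol between the lowest and the highest value of the barrier in electronic energy above the separated molecules at ωB97M-V/def2-TZVP//B3LYP-D3(BJ)/def2-SVP in the gas phase in the series. The lowest barrier in electronic energy above the separated molecules at ωB97M-V/def2-TZVP//B3LYP-D3(BJ)/def2-SVP in the gas phase in the series is 24.2 kcal/mol, on the endo ortho path. Holding the endo name and changing the pairing, from the endo meta path to the endo ortho path the barrier in electronic energy above the separated molecules at ωB97M-V/def2-TZVP//B3LYP-D3(BJ)/def2-SVP in the gas phase goes down by 1.7 kcal/mol, from 25.9 kcal/mol to 24.2 kcal/mol. The endo ortho path is favoured over the endo meta path, of the paths computed. Within the ortho pairing, from the exo ortho path to the endo ortho path the barrier in electronic energy above the separated molecules at ωB97M-V/def2-TZVP//B3LYP-D3(BJ)/def2-SVP in the gas phase goes down by 3.1 kcal/mol, from 27.3 kcal/mol to 24.2 kcal/mol. Changing pairing and name at once, from the endo ortho path to the exo meta path the barrier in electronic energy above the separated molecules at ωB97M-V/def2-TZVP//B3LYP-D3(BJ)/def2-SVP in the gas phase goes up by 2.3 kcal/mol, from 24.2 kcal/mol to 26.5 kcal/mol.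

Now the saddle points themselves. How evenly do the two new bonds advance on each path? In rising order of the synchronicity at the transition state: the exo ortho path, 0.65, and the endo ortho path, 0.69, about the same; the endo meta path, 0.81, and the exo meta path, 0.84, about the same. Inside the ortho pairing, which new bond has come further? At the transition state of the exo ortho path, C4-C2 is further along than C1-C9, and C4-C2 is further along than C1-C9 at the transition state of the endo ortho path. And where do these saddle points stand along the reaction coordinate? The transition state is early in all four paths.

What lies beyond the saddle points? Each path ends in its own product. We note a reaction energy on the exo ortho path of -46.1 kcal/mol in electronic energy between the separate, relaxed molecules of the two sides at ωB97M-V/def2-TZVP//B3LYP-D3(BJ)/def2-SVP in the gas phase. Next comes a reaction energy on the endo ortho path of -45.8 kcal/mol in electronic energy between the separate, relaxed molecules of the two sides at ωB97M-V/def2-TZVP//B3LYP-D3(BJ)/def2-SVP in the gas phase. Then we have a reaction energy on the endo meta path of -44.9 kcal/mol in electronic energy between the separate, relaxed molecules of the two sides at ωB97M-V/def2-TZVP//B3LYP-D3(BJ)/def2-SVP in the gas phase. Finally comes a reaction energy on the exo meta path of -46.0 kcal/mol in electronic energy between the separate, relaxed molecules of the two sides at ωB97M-V/def2-TZVP//B3LYP-D3(BJ)/def2-SVP in the gas phase. For the two endo paths we also note an 18.2 kcal/mol barrier in electronic energy above the separated molecules at B3LYP-D3(BJ)/def2-SVP in the gas phase on the endo meta path and a 16.5 kcal/mol barrier in electronic energy above the separated molecules at B3LYP-D3(BJ)/def2-SVP in the gas phase on the endo ortho path.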